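`N#C[C:8]1=[C:9](C#N)[C@H:1]2[CH2:4][CH2:11][C@@H:5]1[CH:10]=[C:3]2Br`

The bonds at stake are C1-C4 and C5-C11, in the reaction `N#C[C:8]1=[C:9](C#N)[C@H:1]2[CH2:4][CH2:11][C@@H:5]1[CH:10]=[C:3]2Br>>N#C[c:8]1[c:9](C#N)[cH:1][c:3](Br)[cH:10][cH:5]1.[CH2:4]=[CH2:11]`. The step drawn here, read from left to right, is a retro-Diels-Alder loss of an alkene from a bicyclooctadiene to an arene. The reactant is a bicyclic dinitrile whose bridgeheads, C1 and C5, each carry one hydrogen and are joined by three bridges of two carbons. One bridge is the double bond C9-C8, with a cyano group on each of its carbons; C9 is bonded to C1 and C8 to C5. The second is the double bond C10-C3, with bromine on C3 and hydrogen on C10; C3 is bonded to C1 and C10 to C5. The third is the saturated pair of methylene carbons C4 and C11, with C4 on C1 and C11 on C5. C1-C4 and C5-C11 both break, and the third bridge leaves as ethene, in which C11-C4 rises to a double bond. No bond joins a new pair of atoms on the product side. The other product is a benzene ring built from C1, C9, C8, C5, C10 and C3. In that ring C1-C9, C1-C3, C8-C5 and C5-C10 gain double-bond character, and C9-C8 and C10-C3, drawn double in the reactant, are ring bonds of the arene. Electronic energies in the gas phase are used throughout; a reaction energy is the difference between the separate, relaxed molecules of the two sides; both levels are run on one set of geometries, from B3LYP-D3(BJ)/def2-SVP. For this step the calculation gives a reaction energy of 4.3 kcal/mol at M06-2X/def2-TZVP and of 7.3 kcal/mol at ωB97M-V/def2-TZVP; that is a shift of +3.0 kcal/mol. In this class, with 174 steps counted, shifts run from +2.9 kcal/mol to +3.8 kcal/mol in eight cases of ten, with a median of +3.3 kcal/mol; among those counted, this step lies inside that span. For a further step of this class, the class's rule gives that step's reaction energy at ωB97M-V/def2-TZVP as the one at M06-2X/def2-TZVP plus 3.3 kcal/mol, with a margin of 0.5 kcal/mol, that span's farthest reach from its median; it is the shift's spread that the margin measures: how near either level comes to the true value is another matter. On this step: 4.3 kcal/mol plus 3.3 kcal/mol gives 7.6 kcal/mol, where ωB97M-V/def2-TZVP gives 7.3 kcal/mol; the two values lie 0.3 kcal/mol apart, inside the margin; the rule aside, 3.0 kcal/mol separates the value at M06-2X/def2-TZVP from the value at ωB97M-V/def2-TZVP.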